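I start with the drawing and fix the labels before any energy. The diazo ester is `CC(C)(C)OC(=O)[CH:3]=[N+:4]=[N-:2]`. Its carbon C3 carries one hydrogen and the tert-butyl ester group. N2 stands at the other end of the chain C3, N4, N2 and carries no group. The partner of the trifluoromethyl member is `FC(F)(F)C[C:1]#[CH:8]`. C8 is the bare alkyne end with its hydrogen. C1 carries a methylene, and that methylene carries a trifluoromethyl group. The partner of the fluoro member is `FC[C:1]#[CH:8]`. Here the methylene on C1 carries one fluorine. The whole step, for the first of them, is `CC(C)(C)OC(=O)[CH:3]=[N+:4]=[N-:2].FC(F)(F)C[C:1]#[CH:8]>>CC(C)(C)OC(=O)[C@H:3]1[N:4]=[N:2][C:1](CC(F)(F)F)=[CH:8]1`. Two bonds form, C3-C8 and N2-C1. C3-N4 drops to a single bond. C8-C1 is drawn triple on the left and double on the right. The drawn product holds a ring of five atoms. C1 gains a bond, and the methylene next to it is common to both members. The change lies at that methylene and beyond it.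

What should such a change do? The forecaster reasoned that neither group would be conjugated with the triple bond. It reasoned that both groups would pull density from the alkyne through the bonds. The forecaster judged that a single fluorine nearby would compete with three fluorines farther off. It expected the net pull to be similar in the two members. The two barriers should then come out about the same.

Now the energies. The level is ωB97M-V/def2-TZVP//B3LYP-D3(BJ)/def2-SVP in the gas phase, the energies are given in electronic energy and a barrier is counted from the separated molecules, unless something else is named. The blind forecast that the two barriers would come out about the same does not hold: the barrier in electronic energy above the separated molecules at ωB97M-V/def2-TZVP//B3LYP-D3(BJ)/def2-SVP in the gas phase for the fluoro member, 15.8 kcal/mol, is lower than that for the trifluoromethyl member, 17.7 kcal/mol.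

I want the difference itself. The barrier in electronic energy above the separated molecules at ωB97M-V/def2-TZVP//B3LYP-D3(BJ)/def2-SVP in the gas phase of the fluoro member lies 1.9 kcal/mol below that of the trifluoromethyl member. The blind forecast of 0.5 kcal/mol for the gap between the two barriers in electronic energy above the separated molecules at ωB97M-V/def2-TZVP//B3LYP-D3(BJ)/def2-SVP in the gas phase came out 1.4 kcal/mol too small.

Now I look at each transition state. Bond orders are Wiberg bond orders in the IAO basis, at B3LYP-D3(BJ)/def2-SVP. The transition state is early in both members. I take N2-C1, the bond at the carbon with the changed group, and then C3-C8 at the other end of the alkyne. The two members are about the same in the mean share of their change in bond order that the two forming bonds have made, the share of its change in bond order that C3-C8 has made and the share of its change in bond order that N2-C1 has made, all at the transition state.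

How evenly do the two forming bonds move? The synchronicity at the transition state of the trifluoromethyl member, 0.90, is larger than that at the transition state of the fluoro member, 0.83.

Where does the step end? The reaction energy in electronic energy between the separate, relaxed molecules of the two sides at ωB97M-V/def2-TZVP//B3LYP-D3(BJ)/def2-SVP in the gas phase for the trifluoromethyl member, -49.7 kcal/mol, and that for the fluoro member, -50.6 kcal/mol, are about the same.

I take one more look at the two barriers. The barrier in electronic energy above the separated molecules at B3LYP-D3(BJ)/def2-SVP in the gas phase for the trifluoromethyl member, 13.1 kcal/mol, and that for the fluoro member, 12.2 kcal/mol, are about the same.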